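`C1[C@H:4]([N:7]2[CH2:3][CH2:2][CH:6]([N:5](C(=O)N[C@H](c3ccc(OC)c(Cl)c3Cl)C)C)[CH2:1][CH2:8]2)c2ccc(Cl)cc2C1`

I start with the rings. A piperidine sits at the centre. N7 is its nitrogen, and it holds C4, a ring carbon of a chlorinated indane. C6 lies across the ring from N7 and holds N5, a urea nitrogen with a methyl group. The other urea nitrogen leads through a methyl-bearing carbon to a benzene ring with a methoxy group and chlorines.

`C1[C@H:4]([N:7]2[CH2:3][CH2:2][CH:6]([N:5](C(=O)N[C@H](c3ccc(OC)c(Cl)c3Cl)C)C)[CH2:1][CH2:8]2)c2ccc(Cl)cc2C1`

I read the moving part: C1-C8-N7-C3-C2-C6, the whole piperidine. The step is a piperidine ring moving out of its chair. The indane and the urea ride along on N7 and C6. OrbMol v2 (a neural network potential) supplied both energies and geometries.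

The forecaster saw two large groups at opposite ends of the piperidine, the indane unit on N7 and the urea nitrogen N5 on C6, and judged the start the most comfortable chair, with nothing strained to release, so leaving it had to cost almost the full price of a saturated ring. The forecaster placed the barrier mainly in eclipsing torsions along C1-C8, C2-C3 and the ring bonds at C6 as the ring passed through a half-chair-like geometry. Nitrogen at N7 seemed to soften this a little through easy flexing, while the branching at C4 added some crowding against C3 and C8. N5, held flat by the carbonyl and with its methyl group pressing on C6, suggested that flexing near C6 might cost slightly more. In the twist-boat both large groups seemed able to stay roughly pseudo-equatorial without a severe flagpole contact, so the end state was placed about as far above the chair as in a simple ring, plus a small penalty for leftover eclipsing. Gas-phase folding, through contact between the urea hydrogen or aryl rings and the ring nitrogen, was judged a minor offset.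

Now the result. I begin with shape. The chair is the one in which C4 on N7 is equatorial and N5 on C6 is equatorial. The two minima are a chair and a boat-like form. The potential aims to copy ωB97M-V in def2-TZVPD. I follow the ring along the path. The ring's puckering amplitude moves from 0.58 Å through 0.57 Å at the saddle point to 0.73 Å. The sum of the three bond angles at N7 goes from about 340° in the chair to 341° in the transition state and to about 345° in the boat-like form.

Then I turn to energy. The scale is gas-phase electronic energy, from the starting minimum, unless said otherwise. I find a climb of 10.5 kcal/mol in electronic energy to the saddle point. The path was followed from one initial conformer. I also note a free energy barrier of 10.9 kcal/mol at 298 K (Grimme's treatment of low modes). The guess of 10.5 kcal/mol for the barrier in electronic energy met the computed value.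

Next I take the end of the path. Counted from the start, the final form is 7.0 kcal/mol higher in electronic energy. In free energy at 298 K the end lies at 7.2 kcal/mol against the start. I log 3.5 kcal/mol in electronic energy for the reverse step. For end minus start in electronic energy the forecast came to 5.5 kcal/mol, 1.5 kcal/mol too low. The step ends before the opposite chair, which was left out.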